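Frontier orbitals to begin with, once the two molecules have names: partner A is `[CH:2]#[C:1]C1OCCO1`, which bears C1 and C2, and partner B is `[BH:4]1OCCO1`, which bears B4 and H4. Partner A brings the HOMO of partner A at -7.3 eV at B3LYP-D3(BJ)/def2-SVP and the LUMO of partner A at 0.6 eV at B3LYP-D3(BJ)/def2-SVP. Partner B brings the HOMO of partner B at -7.8 eV at B3LYP-D3(BJ)/def2-SVP and the LUMO of partner B at 0.8 eV at B3LYP-D3(BJ)/def2-SVP. Pairing each HOMO with the LUMO across the way, the gap from the HOMO of partner A to the LUMO of partner B at B3LYP-D3(BJ)/def2-SVP, 8.1 eV, and the gap from the HOMO of partner B to the LUMO of partner A at B3LYP-D3(BJ)/def2-SVP, 8.3 eV, are about the same. So the open question for later: which partner actually gives electrons?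

Now the drawing, which I need in front of me: `C1COC([C:1]#[CH:2])O1.C1CO[BH:4]O1>>C1COC([C:1](=[CH2:2])[B:4]2OCCO2)O1`. The step drawn here, read from left to right, is a hydroboration of an alkyne by a free monomeric borane, boron and hydrogen adding to one side over four centres.

Each partner carries a five-membered ring with two oxygens. In partner A, the carbon between the ring oxygens is bonded to C1. C2 is the terminal carbon and keeps its own hydrogen. In partner B, both ring oxygens are bonded to B4, and B4 also holds H4. Two bonds form, C1-B4 and C2-H4, and B4-H4 breaks. C1-C2 is drawn triple on the left and double on the right. Boron ends up on the carbon that bears the ring, and H4 ends up on the terminal carbon.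

The bond orders are of Wiberg's kind, in the IAO basis and the charges are IAO charges, at B3LYP-D3(BJ)/def2-SVP. What do I want to know about the top of the path? How long are the three bonds there, how far has each come, and do they change in one stage or in several?

The optimised structure has a single imaginary frequency of 638i cm-1. Its three reacting bonds stand at 1.78 Å for C1-B4 and 1.69 Å for C2-H4 and 1.27 Å for B4-H4 at the transition state. For a yardstick, the path starts with B4-H4 measuring 1.20 Å at the reactant end of the path and ends with C1-B4 measuring 1.56 Å at the product end of the path and C2-H4 measuring 1.09 Å.

Which of the two new bonds has come further? At the transition state, C2-H4 is less advanced than C1-B4, because the bond order of C1-B4 at the transition state, 0.51, is larger than that of C2-H4, 0.17. In terms of progress, C1-B4 stands at 52% of its change in bond order at the transition state, C2-H4 stands at 18% of its change in bond order and B4-H4 stands at 32% of its change in bond order.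

Where does this point lie between the two ends? The three forming and breaking bonds have made 34% of their change in bond order on average, and the transition state is early. As for the number of stages, along the path the bonds change in one stage.

Back to the electrons. Partner A has given up 0.19 e of charge at the transition state, and partner B has taken up 0.19 e of charge at the transition state.

What does the motion across the top look like? C2-H4 makes up 79% of the stretching of the three forming and breaking bonds in the imaginary mode.

Next question: how high is the climb, and where does the step end? Energies are given in free energy (harmonic, 1 M) at ωB97M-V/def2-TZVP//B3LYP-D3(BJ)/def2-SVP in the gas phase and a barrier is counted from the complex of the two partners, unless something else is named. The calculation gives a barrier that comes to 40.1 kcal/mol above the complex of the two partners, in free energy (harmonic, 1 M) at ωB97M-V/def2-TZVP//B3LYP-D3(BJ)/def2-SVP in the gas phase. The step closes with a reaction energy that comes to -42.1 kcal/mol between the minima at the two ends of the path, in free energy (harmonic, 1 M) at ωB97M-V/def2-TZVP//B3LYP-D3(BJ)/def2-SVP in the gas phase.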